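The starting molecule is a formimidate ester whose oxygen carries the methylene group of an acetaldehyde unit; the product is a formamide with a vinyloxy group on nitrogen.

`[H]/[N:1]=[CH:8]/[O:6][CH2:4][CH:5]=[O:3]>>[O:3]([NH:1][CH:8]=[O:6])[CH:5]=[CH2:4]`

As drawn, one bond forms, N1-O3, and one bond breaks, O6-C4. The reacting atoms form a ring of six atoms at the transition state.

Reactant end of the path, transition state, product end: in that order, the Wiberg orders (IAO basis, at B3LYP-D3(BJ)/def2-SVP) of the bonds that change: N1-O3 0.01, 0.43, 0.98; O6-C4 0.93, 0.21, 0.00; N1-C8 1.87, 1.38, 1.16; C8-O6 1.09, 1.58, 1.81; C4-C5 0.97, 1.48, 1.91; C5-O3 1.94, 1.43, 1.02.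

O6-C4 joins the ester oxygen to the methylene carbon, and N1-O3 links the imine nitrogen to the aldehyde oxygen at the other end of the chain. In the calculation, among the bonds that form or break the one furthest along at the transition state is O6-C4, which breaks, at 78% of its change in bond order; the one least far along is N1-O3, which forms, at 43%.

The IAO charges on the labelled atoms, at B3LYP-D3(BJ)/def2-SVP, in e, again at the reactant end of the path, the transition state and the product end: N1 -0.49, -0.32, -0.17; C8 0.22, 0.27, 0.31; O6 -0.33, -0.39, -0.42; C4 -0.10, -0.16, -0.35; C5 0.27, 0.11, 0.07; O3 -0.37, -0.30, -0.24.

C5 is the aldehyde carbon of the starting molecule, with the methylene carbon C4 on one side and the carbonyl oxygen O3 on the other; in the product it is the vinyl carbon that bears oxygen. The computed charges show that on the way to the transition state C5 has become more negative by 0.16 e: the largest such shift among the labelled atoms.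

N1 is the imine nitrogen, which carries one hydrogen and is double-bonded to the formyl carbon C8; in the product it is the amide nitrogen bonded to O3. Here, among the labelled atoms N1 has become more positive by 0.17 e on the way to the transition state, more than any other.

By the transition state about half of the shift in charge on the labelled atoms has taken place.

Added up over the changing bonds that end at one atom, the Wiberg orders at the reactant end of the path, at the transition state and at the product end come to: C5 (C4-C5 and C5-O3): 2.91, 2.91, 2.93, the same within 0.10 at all three; N1 (N1-O3 and N1-C8): 1.88, 1.81, 2.14, at the transition state neither lowest nor highest by as much as 0.10.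

For this shift of the formimidate unit from carbon C4 to oxygen O3, the calculation gives a barrier in electronic energy above the minimum at the reactant end of the path at ωB97M-V/def2-TZVP//B3LYP-D3(BJ)/def2-SVP in the gas phase that comes to 79.6 kcal/mol.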